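Which number should I quote as the barrier of this step, when several are on offer?

Let us read the structures before touching any energy: `[N+:7]([O-:1])(c1cc2c(cc1)nc(cc2C([O-])=O)-c1ccc(cc1)Oc1ccccc1)=O.C[CH2:3][Br:4]>>c1ccccc1Oc1ccc(cc1)-c1nc2ccc([N+:7]([O:1][CH2:3]C)=O)cc2c(c1)C([O-])=O.[Br-:4]`. In the substrate, O1 carries a formal negative charge and is bonded to N7, the nitrogen of the nitro group. N7 carries a formal positive charge, a second oxygen and a bond to a ring carbon. The substrate also bears a carboxylate group, which is drawn the same on both sides. In the bromoethane, C3 bears Br4 and a methyl group. In the product, O1 is bonded to C3, and bromide stands apart. So O1-C3 forms and C3-Br4 breaks.

In kind, the step is a substitution of halide by an anion.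

Two questions are open. How high is the saddle point between these two sides, and in which kind of energy and from which zero does that height hold?

First a word on what we count in: barriers count from the separate molecules, in gas-phase electronic energy, unless noted. OrbMol v2 (a neural network potential) produced both energies and geometries.

In the calculation, the saddle point of this step stands at a 36.0 kcal/mol barrier in electronic energy above the separated molecules. The path was followed from a single initial conformer.

Now change the kind of energy, and go to free energy with low modes after Grimme. That treatment places each vibration between a plain oscillator and a free rotor, nearer the rotor the softer the vibration. Free energy (298 K and 1 atm, Grimme's treatment of low modes) instead of electronic energy lifts the barrier measured from the isolated molecules by 13.1 kcal/mol. The same saddle point then stands at a 49.1 kcal/mol barrier in free energy above the separated molecules.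

Next, from where do we count? Two partners offer two zeros: each molecule on its own, or the two joined as one pair. Back in electronic energy, the second zero brings a 45.6 kcal/mol barrier in electronic energy above the complex of both partners. From the two partners' complex the electronic barrier is 9.6 kcal/mol higher than from the separate molecules. In free energy, the second zero brings a 46.7 kcal/mol barrier in free energy above the complex of both partners. The potential stands in for ωB97M-V/def2-TZVPD.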